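The ethoxy member is drawn as `CCOc1ccccc1-[n:1]1[n:9][n:3][c:5](C)[n:4]1>>CCOc1ccccc1[N-:1][N+:4]#[C:5]C.[N:9]#[N:3]`, and the nitro member as `C[c:5]1[n:3][n:9][n:1](-c2ccccc2[N+](=O)[O-])[n:4]1>>C[C:5]#[N+:4][N-:1]c1ccccc1[N+](=O)[O-].[N:3]#[N:9]`. The two reactions shown share their class: either one, taken from left to right as drawn, is a loss of dinitrogen from a 2-substituted tetrazole to a nitrile imine. The single change between the two structures is one group on the benzene ring: the ethoxy member carries an ethoxy group, bound through its oxygen, where the nitro member carries a nitro group, bound through its nitrogen. The left-hand side of each reaction is one molecule, a five-membered tetrazole ring joined to that benzene ring. Around the tetrazole the atoms run N1, N9, N3, C5, N4 and back to N1; N1 bears the benzene ring and C5 bears a methyl group. The right-hand side holds two molecules, dinitrogen and an open chain. The bond changes are the same in both members: C5-N3 and N1-N9 break, and the tetrazole ring is lost. No bond joins a new pair of atoms. N9 and N3 make up the dinitrogen, with N9-N3 drawn as a triple bond. In the open chain, C5-N4 is drawn as a triple bond, N4 carries a positive formal charge and N1 a negative one. The varied group stands on the ring carbon next to the carbon that bears N1, on both sides of both reactions. It therefore stands on no atom whose bonds change and on no neighbour of such an atom: three bonds separate its bound atom from N1. The structures of reactants and products were optimised once, at B3LYP-D3(BJ)/def2-SVP, and both levels use them; the four reaction energies are electronic energies, computed for the gas phase; both reaction energies are defined alike: the difference between the separate, relaxed molecules of the two sides, with the left-hand side subtracted; reaction energies are ranked with their signs, the more negative being the lower, and not ranked at 1.0 kcal/mol or less apart. At B3LYP-D3(BJ)/def2-SVP, 21.1 kcal/mol is computed as the reaction energy of the ethoxy member, 13.7 kcal/mol as that of the nitro member: the nitro member is lower in reaction energy by 7.4 kcal/mol. For the reaction energy at ωB97M-V/def2-TZVP the calculation returns 23.8 kcal/mol for the ethoxy member and 15.5 kcal/mol for the nitro member: the nitro member is lower in reaction energy by 8.3 kcal/mol. On paper, the nitro member's reaction forwards and the ethoxy member's backwards add up to an exchange, whose energy is the nitro member's reaction energy less the ethoxy member's. The ethoxy member's reaction energy shifts by +2.7 kcal/mol between B3LYP-D3(BJ)/def2-SVP and ωB97M-V/def2-TZVP; the nitro member's shifts by +1.8 kcal/mol; that takes the difference from -7.4 kcal/mol to -8.3 kcal/mol: a change of 0.9 kcal/mol. For this class the count runs over 46 pairs, which draw on 46 reactions: a pair's difference changes by a median of 0.6 kcal/mol, against 0.7 kcal/mol for a reaction energy alone, both as sizes; in eight pairs out of ten the change is 1.1 kcal/mol or less; for the 29 pairs that can be ranked at B3LYP-D3(BJ)/def2-SVP, the ranking at ωB97M-V/def2-TZVP is the same in 23, reversed in none and too close to call in 6; this pair was itself counted. If the pair is a new one of this class, take the difference as it stands at B3LYP-D3(BJ)/def2-SVP and use that value at ωB97M-V/def2-TZVP: eight pairs out of ten stay within 1.1 kcal/mol; in 23 of the 29 ranked pairs the lower member stays the same; the 0.6 kcal/mol of a difference compares with 0.7 kcal/mol for a reaction energy on its own: larger, though not double; the accuracy of either level is not what these counts test. The rule, applied to this pair, misses by 0.9 kcal/mol, within the 1.1 kcal/mol allowed; at B3LYP-D3(BJ)/def2-SVP as at ωB97M-V/def2-TZVP, the lower reaction energy belongs to the nitro member.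

How often such an estimate holds was counted on some computed cases of the class; for further cases it may hold less often.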